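Let us begin with what the forecaster could see: the drawn structures, the bonds that change, the level and the medium. It could see no number of the calculation. We write the step on the board as drawn: `c12c(OCc3c(cccc3)/[NH+:3]=[C:7](/c3ccc(cc3)F)C)cccc1scn2.c1c[nH:9][c:6](C)[cH:1]1.c1c(cccc1)OP(Oc1ccccc1)([O-])=O>>c1cc(F)ccc1[C@:7]([NH:3]c1ccccc1COc1cccc2c1ncs2)([C@H:1]1C=C[NH+:9]=[C:6]1C)C.c1cc(OP(Oc2ccccc2)([O-])=O)ccc1`. As drawn, the step is an addition of an indole or pyrrole to an iminium ion, with a phosphate beside both.

Let us read the drawing together. In the substrate C7 carries a methyl group and the fluorophenyl ring, and a double bond joins it to N3, which bears the positive charge. In the pyrrole ring the methyl group stands on C6, and C1 is the ring carbon beside it. One bond forms as drawn, C7-C1. C7-N3 drops to a single bond, C1-C6 becomes single, and C6-N9 becomes a double bond. In the product N9 bears the positive charge. The diphenyl phosphate appears unchanged on both sides.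

The forecaster reasoned that conjugation with the fluorophenyl ring would stabilise C7. It thought that attack at C1 would be less favourable than attack at the alpha position of the pyrrole. It expected the methyl group on C6 to help the developing cation. The forecaster argued that the phosphate would temper the iminium carbon and stabilise the reactant side. It thought that moving charge away from the anion toward N9 would cost electrostatic energy. It reasoned that the new quaternary centre and the lost ring conjugation should weigh on the step. The forecaster concluded with one figure for the barrier and one for C7-C1 at the transition state. It pictured that bond as longer than a finished bond and inside the contact distance.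

Now we turn to the calculation. Behind the energies and structures stands OrbMol v2 (a neural network potential). The measure is gas-phase electronic energy, from the starting minimum, unless noted; at the reactant end the molecules form one complex.

How high is the climb? The computation returns a barrier of 26.7 kcal/mol. The blind guess of 15.0 kcal/mol for the barrier ended up 11.7 kcal/mol too low. Next on the board stands a 20.2 kcal/mol reaction energy, from the first minimum to the last, the products lying together as an ion pair. A single starting conformer underlies the barrier.

Now we look at the bonds. Bond orders are of Wiberg's kind, from GFN2-xTB. Around the iminium carbon we have C7-C1 with a bond order of 0.53 at the transition state, beside C7-N3 with a bond order of 1.21. In the pyrrole ring the same structure has C1-C6 with a bond order of 1.17, with C6-N9 with a bond order of 1.45.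

For the length of the new bond, we put C7-C1 measuring 1.59 Å at the path's product end on the board, next to C7-C1 measuring 1.89 Å at the transition state. The forecast of 2.05 Å for C7-C1 proved 0.16 Å too long. The potential imitates ωB97M-V/def2-TZVPD. A fit to DFT on similar steps raised the energy of the saddle point by four tenths of a kcal/mol.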